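Question: what does this hydrogen shift within one molecule do to its bonds, and what barrier does it carry?

In `[H]/N=[CH:7]/[N:9]=[CH2:2]>>[H]/N=[C-:7]/[NH+:9]=[CH2:2]`, C7 bears H7 and a doubly bonded imine nitrogen with its own hydrogen, and its neighbour N9 is doubly bonded to the methylene end C2. Sorted by what happens to the bonds, this step stands with steps that start from one molecule, from two public data sets, recomputed at one level, in which likewise a hydrogen-nitrogen bond forms and a carbon-hydrogen bond breaks. Membership goes by the changing bonds and by which of them share an atom, not by what else the molecule bears; the largest member has 9 non-hydrogen atoms.

The reactant `[H]/N=[CH:7]/[N:9]=[CH2:2]` is an open chain of four heavy atoms, in the order imine nitrogen, C7, N9, C2, with two carbon-nitrogen double bonds linked by a single bond between C7 and N9, and it carries no formal charge. The imine nitrogen and C2 are the two ends of that chain; the nitrogen bears one hydrogen and C2 bears two. H7 is the one atom that changes partner: C7-H7 breaks and N9-H7 forms. C7 and N9 are directly bonded, and the shift spans that one link. The product `[H]/N=[C-:7]/[NH+:9]=[CH2:2]` has a new N9-H7 bond and a pair of formal charges on neighbouring atoms: positive on N9, which now bears the former H7, and negative on C7, now bonded to the imine nitrogen and N9 alone.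

The two barriers are taken from the minimum at the reactant end of the path; one level serves throughout, B3LYP-D3(BJ)/def2-SVP, for geometries and harmonic frequencies too; free energies are for an ideal gas at 1 atm, 298.15 K; in this class one molecule passes through the saddle point. The Gibbs free energy of activation is the electronic barrier plus the changes in zero-point energy and thermal enthalpy, plus the entropy term, which is minus the temperature times the change in entropy. This step has an electronic barrier of 75.1 kcal/mol; in free energy it stands at 70.8 kcal/mol: a correction of -4.3 kcal/mol. The class is counted over 197 steps: their median correction is -3.7 kcal/mol, and four in five of them fall between -4.4 kcal/mol and -3.0 kcal/mol; the step told here lies inside that range. For a further step of the class: its electronic barrier less 3.7 kcal/mol, margin 0.7 kcal/mol: enough in at least four of five counted steps. 75.1 kcal/mol less 3.7 kcal/mol leaves 71.4 kcal/mol; computed: 70.8 kcal/mol; the gap, 0.6 kcal/mol, lies inside the margin.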